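Look at the reaction as drawn: `C([CH:2]=[CH2:7])N(c1ccccc1)C(c1c(c2c(n(c1=O)C)ccc(c2)Cl)O)=S.C1CC(CCC1)[C:8]#[N+:3][O-:1]>>N(C[C@H:2]1[O:1][N:3]=[C:8]([CH2:7]1)C1CCCCC1)(C(c1c(n(C)c2ccc(cc2c1O)Cl)=O)=S)c1ccccc1`. This is a cycloaddition of a nitrile oxide to a terminal alkene.

What stands on the left? You have the substrate, with an allyl group on the thioamide nitrogen. That nitrogen also carries a phenyl ring. The thiocarbonyl carbon is bonded to a bicyclic ring system, which bears a hydroxyl group, a chlorine and a methyl group on its ring nitrogen. C2 is the inner carbon of the alkene, and C7 is its terminal carbon. The other molecule is the cyclohexyl nitrile oxide, with the chain C8, N3, O1 and the cyclohexyl group on C8.

What has to change? C7-C8 forms and C2-O1 forms. In the product, a five-membered ring stands on the allyl methylene, with its oxygen and nitrogen side by side.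

Now put yourself in the forecaster's place. The forecaster was shown the structures, the changing bonds, the method and what was asked, and no number. The forecaster reasoned that the two new bonds would form in one step at unequal rates. The forecaster thought that C7 would carry the larger orbital coefficient. It expected C7 to bond to C8 ahead of O1 closing onto C2. The C7-C8 distance was expected to be clearly the shorter of the two at the transition state. The forecaster judged that the addition would be strongly exothermic. It reasoned that the transition state should be early, so both forming bonds should remain long.

And the barrier? The forecaster assumed that the alkene would behave as a simple olefin. It thought that bending the linear dipole would be the main cost. It reasoned that the large substrate could bind the nitrile oxide, and that part of that binding would be lost in the reactive orientation. The forecaster concluded that this loss should raise the barrier compared with separated partners.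

Now for the calculation. The energies and geometries were computed with OrbMol v2, which is a neural network potential. The potential approximates ωB97M-V/def2-TZVPD. A small network taught on like steps at the potential's target DFT level corrected geometries and energies alike. For everything below, the zero is the partners' complex, with gas-phase electronic energy.

How high is the climb? The calculation finds a barrier that comes to 22.2 kcal/mol. The blind guess of 15.5 kcal/mol for the barrier ended up 6.7 kcal/mol too low. The barrier counts from one arrangement and conformer of the partners, and a lower one is not ruled out.

And the step as a whole? It comes with a reaction energy of -39.5 kcal/mol between the minima at either end.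

Next, the bonds themselves. One word on terms: GFN2-xTB gave the Wiberg bond orders and the charges. What of the bonds inside the two reactants? You find a bond order of 1.69 for C7-C2 in the transition structure, a bond order of 2.11 for C8-N3 and a bond order of 1.36 for N3-O1.

Take the new carbon-carbon bond. The optimised structure shows C7-C8 measuring 2.18 Å in the transition structure. The guess of 2.21 Å for C7-C8 turned out 0.03 Å too long. Beside that length stands a bond order of 0.27 for C7-C8, and the product has C7-C8 of length 1.51 Å at the path's end.

Now the new carbon-oxygen bond. Here you read a bond order of 0.19 for C2-O1 at the transition state, and the product has C2-O1 measuring 1.44 Å in the path's last minimum. And its length in the saddle-point structure? You find C2-O1 at 2.26 Å at the transition state. The guess of 2.42 Å for C2-O1 proved 0.16 Å too long.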